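Which groups sit on or next to the reacting atoms of `COc1ccc(C[C:2]#[CH:5])cc1.C[S:6][OH:9]>>COc1ccc(C[C:2](=[CH2:5])[S@@:6](C)=[O:9])cc1`?

The step drawn here, read from left to right, is a syn addition of a sulfenic acid to an alkyne over five centres, giving the vinyl sulfoxide.

In the alkyne, C5 is the terminal carbon and carries one hydrogen. C2 is the internal carbon and carries a methylene group, which joins it to a benzene ring with a methoxy group para to that methylene. In the sulfenic acid, S6 carries a methyl group and O9, and O9 carries H9.

Which bonds change between these atoms? Two bonds form, C5-H9 and C2-S6, and one breaks, O9-H9. H9 passes from O9 to C5. C5-C2, a triple bond in the alkyne, is a double bond in the product.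

What does the product show at its two ends? C5 is a methylene end with two hydrogens, the former H9 among them. S6 is drawn with a double bond to O9, and the drawing specifies its configuration.

All barriers rest on electronic energies from B3LYP-D3(BJ)/def2-SVP; the zero of every barrier is the separated molecules; a solvent model enters by single points alone, on the geometries optimised in the gas phase.

In the gas phase this step's barrier is 3.6 kcal/mol; in a conductor-like polarizable continuum model of acetonitrile it is 7.0 kcal/mol; that makes a shift of +3.4 kcal/mol.

Taking the 338 counted steps of the class together, the shift of the barrier has +3.0 kcal/mol as its median and +2.3 kcal/mol to +3.7 kcal/mol as the span of eight in ten; this step belongs to those counted and lies within that span.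

Where a further step of this class comes in, the barrier in the gas phase plus 3.0 kcal/mol serves as the estimate of the one in the conductor-like model of acetonitrile, in most cases within 0.7 kcal/mol, the span's greatest distance from the median; the margin is as wide as the shift scatters in the class and says nothing of a model's accuracy.

Carried out on this step, the rule gives 3.6 kcal/mol plus 3.0 kcal/mol, that is 6.6 kcal/mol, beside 7.0 kcal/mol computed in the conductor-like model of acetonitrile; the gap, 0.4 kcal/mol, lies inside the margin; without the 3.0 kcal/mol of the rule the gap is 3.4 kcal/mol.

How often such an estimate holds was counted on some computed cases of the class; for further cases it may hold less often.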